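The reactant `C=[C:1]([N:7]=[C:2]=[CH:8]C)[CH3:9]` is an isopropenyl group, a methyl and a terminal methylene on one carbon, tied through nitrogen to a cumulated chain that ends in a carbon bearing hydrogen and methyl. The product `C=[C:1]=[N+:7]=[C-:2][CH:8](C)[CH3:9]` carries an isopropyl group at one end and a cumulated chain through nitrogen, drawn with formal charges, at the other. One bond forms, C9-C8, and one bond breaks, C9-C1: a methyl group changes its carbon.

In e, and in the order reactant end of the path, transition state, product end, the labelled atoms bear these IAO charges, at B3LYP-D3(BJ)/def2-SVP: C2 0.18, 0.01, -0.07; C8 -0.28, -0.09, -0.09; C9 -0.40, -0.48, -0.39; C1 0.12, 0.11, 0.06; N7 -0.23, -0.15, -0.02. C2 is the central carbon of the cumulated unit, bonded to the nitrogen N7 on one side and to C8 on the other, and among the labelled atoms C2 has become more negative by 0.17 e on the way to the transition state, more than any other. C8 is the end carbon of that unit, the one with a hydrogen and a methyl group of its own, where the migrating methyl arrives; the largest shift toward positive charge among the labelled atoms on the way to the transition state is C8's: 0.19 e.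

Again reactant end, transition state, product end of the path: the Wiberg orders (IAO basis, at B3LYP-D3(BJ)/def2-SVP) of the bonds that change: C9-C8 0.01, 0.55, 1.01; C9-C1 1.03, 0.45, 0.01; C8-C2 1.79, 1.34, 1.01; C1-N7 1.05, 1.37, 1.78. The synchronicity at the transition state is 0.98: it is counted only over the bonds that form or break (C9-C8 and C9-C1), not over those that only change their order, and 1 would mean that all of them have gone through the same share of their change in bond order. The transition state has a single imaginary frequency of 762i cm-1; of the stretching of the two forming and breaking bonds in that mode C9-C8 makes up the largest share, 61%. Added up over the changing bonds that end at one atom, the Wiberg orders at the reactant end of the path, at the transition state and at the product end come to: C8 (C9-C8 and C8-C2): 1.80, 1.89, 2.02, at the transition state neither lowest nor highest by as much as 0.10.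

For the transfer of the methyl carbon C9 across the nitrogen bridge the calculation gives a barrier of 98.4 kcal/mol in electronic energy above the minimum at the reactant end of the path at ωB97M-V/def2-TZVP//B3LYP-D3(BJ)/def2-SVP in the gas phase.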